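We begin at the reactant end of the path, with the step written out on the board: `C[C:7](=[CH2:4])[CH-:6][N+:5]#[C:2]CC#N>>C[C:7]1=[CH:6][N:5]=[C:2](CC#N)[CH2:4]1`. Let us walk along the left-hand structure atom by atom. A methyl group and the methylene end C4 are both attached to C7, and C7 is double-bonded to C4. C7 is joined by a single bond to C6, a carbon with one hydrogen and the formal negative charge. C6 is joined to N5, which carries the formal positive charge, and N5 is triply bonded to C2. C2 in turn carries a methylene group that bears the cyano group, and that arm stays as drawn on both sides of the arrow.

On the right-hand side we see a five-membered ring with one nitrogen in it and no formal charges. Now the drawing tells us what has to change. Counting along the chain from C4, we pass C7, C6 and N5 to reach C2. C2-C4 forms, so a ring closes, and it is the one new bond of the step. C7-C4 drops to a single bond. C6-C7 rises to a double bond. N5 and C2 stay bonded, by a double bond on the right.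

The step drawn here, read from left to right, is a 1,5-electrocyclisation of a C-vinyl nitrile ylide.

Let us fix our terms for everything that comes next: unless something else is named, barriers are counted from the minimum at the reactant end of the path and given in electronic energy, in the gas phase, at B3LYP-D3(BJ)/def2-SVP. Charges are IAO charges and bond orders are Wiberg bond orders in the IAO basis. Along the path the bonds change in one stage.

Our eyes stay on C2 and C4. Once 24% of the stretch of the path in which the bonds change lies behind, the electronic energy at B3LYP-D3(BJ)/def2-SVP in the gas phase has come to 12.6 kcal/mol above the minimum at the reactant end of the path; C2-C4 measures 2.54 Å (bond order 0.23).

Where does the transition state lie? The transition state is reached at 33% of the stretch of the path in which the bonds change.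

How high does it stand? The calculation gives a barrier that comes to 13.1 kcal/mol in electronic energy above the minimum at the reactant end of the path at B3LYP-D3(BJ)/def2-SVP in the gas phase. Beside it stands a barrier that comes to 11.2 kcal/mol in electronic energy above the minimum at the reactant end of the path at ωB97M-V/def2-TZVP//B3LYP-D3(BJ)/def2-SVP in the gas phase.

How far has the forming bond come at that saddle point? Early or late is judged here by the bond order: the forming bond has come 25% of its way at the transition state (early under 40%, late over 60%), which makes it early; the place on the way, in per cent of the stretch, is a second measure.

Where does C2-C4 pass the midpoint of its change? C2-C4 reaches half of its change at 53% of the stretch of the path in which the bonds change.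

We look again at C2-C4. Once 73% of the stretch of the path in which the bonds change lies behind, the electronic energy at B3LYP-D3(BJ)/def2-SVP in the gas phase has come to 4.2 kcal/mol below the minimum at the reactant end of the path; C2-C4 measures 1.96 Å (bond order 0.78). The path goes on beyond the point at 73% of that stretch: the energy there is still 39.0 kcal/mol above the minimum at the product end of the path. The step carries a reaction energy of -43.2 kcal/mol in electronic energy between the minima at the two ends of the path at B3LYP-D3(BJ)/def2-SVP in the gas phase. This step's reaction energy is better taken from ωB97M-V/def2-TZVP, which on the same geometries gives -50.9 kcal/mol.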